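Drawn with its labels, `CC(C)[CH:4]=[C:6]=O.CC(C)[CH:1]=[O:2]>>CC(C)[C@@H:4]1[C:6](=O)[O:2][C@H:1]1C(C)C` has two bonds to make, C4-C1 and C6-O2, while C4-C6 and C1-O2 each drop to a single bond. The step drawn here, read from left to right, is a [2+2] cycloaddition of a ketene with a carbonyl compound to a beta-lactone. On the left stand two molecules. The ketene `CC(C)[CH:4]=[C:6]=O` has C4 doubly bonded to C6, and C6 doubly bonded to an oxygen atom that carries no label. C4 bears one hydrogen and an isopropyl group, and C6 bears no hydrogen. The aldehyde `CC(C)[CH:1]=[O:2]` is isobutyraldehyde: C1 is doubly bonded to O2 and bears one hydrogen and an isopropyl group. On the right stands one molecule, `CC(C)[C@@H:1]1[O:2][C:6](=O)[C@H:4]1C(C)C`. It contains a four-membered ring of three carbon atoms and one oxygen atom. In that ring, C4 is bonded to C1 and to C6, and O2 is bonded to C1 and to C6. C6 is the carbonyl carbon of a cyclic ester: it holds the unlabelled oxygen by a double bond and the ring oxygen O2 by a single bond. C4 and C1 each carry a hydrogen and an isopropyl group, and both are stereocentres, each drawn with a defined configuration. The geometries come from B3LYP-D3(BJ)/def2-SVP and stay the same at both levels; the energies are electronic, in the gas phase; each reaction energy is taken between the separate, relaxed molecules of the two sides. At M06-2X/def2-TZVP this step's reaction energy is -34.4 kcal/mol; at ωB97M-V/def2-TZVP it is -36.2 kcal/mol: a shift of -1.8 kcal/mol. Within the class, over 383 counted steps, the shift has its median at -1.7 kcal/mol; -2.2 kcal/mol to -1.2 kcal/mol holds eight of ten; this step is among those counted and lies inside that span. For a further step of this class, the reaction energy at ωB97M-V/def2-TZVP is estimated as the one at M06-2X/def2-TZVP less 1.7 kcal/mol, give or take 0.5 kcal/mol, that span's farthest reach from its median; it is the shift's spread that the margin measures: how near either level comes to the true value is another matter. Worked on this step, -34.4 kcal/mol less 1.7 kcal/mol makes -36.1 kcal/mol, against -36.2 kcal/mol at ωB97M-V/def2-TZVP, 0.1 kcal/mol away, inside the margin.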